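Which groups sit on or next to the reacting atoms of `O=C(C1CC[C:4](=[O+:8][O-:1])[CH2:3]C1)C(F)(F)F>>O=C([C@@H]1CC[C:4]([O:8][OH:1])=[CH:3]C1)C(F)(F)F`? The ring is a six-membered carbocycle. C4 is one of its carbons and bears the carbonyl oxide unit: a double bond runs from C4 to O8, which carries the formal positive charge, and O8 is singly bonded to O1, which carries the formal negative charge. Beside C4 stands C3, a ring methylene that holds H3 and one other hydrogen. Opposite C4 in the ring stands a ring carbon bearing a ketone carbonyl, and that carbonyl ends in a trifluoromethyl group.

What kind of step is this? The step drawn here, read from left to right, is a 1,4-shift of a hydrogen from the syn alkyl group of a carbonyl oxide to its end oxygen.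

Which bonds change? H3-C3 breaks and H3-O1 forms. C3-C4 rises to a double bond, and C4-O8 drops to a single bond.

What is new in the product? It is a ring alkene with a hydroperoxide group and no formal charges: C4 bears O8, O8 bears O1, and O1 bears the former H3, while C3 is now an alkene carbon with one hydrogen.

Barriers from the reactant at its lowest located minimum, in electronic energy, in the gas phase, on geometries optimised at B3LYP-D3(BJ)/def2-SVP. This step's barrier reads 14.8 kcal/mol at B3LYP-D3(BJ)/def2-SVP and 16.5 kcal/mol at B3LYP-D3(BJ)/def2-TZVP, a move by +1.7 kcal/mol. The 63 steps of its class computed alike show +1.4 kcal/mol in the median for that change, eight of ten between +0.6 kcal/mol and +1.8 kcal/mol: this step lies inside that span. Take the barrier at B3LYP-D3(BJ)/def2-SVP of a next step computed alike and add the median of its class; the barrier at B3LYP-D3(BJ)/def2-TZVP should lie within 0.8 kcal/mol of that: eight of ten or more of the counted steps lay inside. Left as they are, this step's two barriers are 1.7 kcal/mol apart; adding the median gives 16.2 kcal/mol and leaves 0.3 kcal/mol: within the allowance. This step is not among the 63 steps counted.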